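Acetyl on oxygen, a ring carbon on nitrogen, and between those two heteroatoms one carbon with a single hydrogen: that is what surrounds the reacting atoms in `C[C:4](=O)[O:8]/[CH:3]=[N:9]/C1OCCO1>>C[C:4](=O)[N:9](C1OCCO1)[CH:3]=[O:8]`. As drawn, from left to right, this step is a Mumm rearrangement.

Start with the reactant, reading left to right. A methyl group sits on the carbonyl carbon C4, and C4 also holds its carbonyl oxygen and O8. O8 is the single-bonded link from C4 to C3. C3 carries one hydrogen and a double bond to N9. N9 has two neighbours in the reactant: C3 and a carbon of the ring. That ring has five members, three carbons and two oxygens. The carbon attached to N9 stands between the two ring oxygens and has a hydrogen of its own. No atom in either structure carries a formal charge, and reactant and product are isomers.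

All the changes lie among C3, C4, O8 and N9. N9-C4 is the new bond, and O8-C4 breaks. C3-O8 rises to a double bond, and C3-N9 drops to a single bond. Both O8 and N9 stay attached to C3. The ring, the methyl group and the hydrogen on C3 have no bond on the list of changes.

New in the product: N9 now bears three carbons, namely the acetyl carbon C4, the formyl carbon C3 and the ring carbon, and O8 is now the carbonyl oxygen on C3.

On geometries from B3LYP-D3(BJ)/def2-SVP throughout: electronic energies in the gas phase, with barriers from the reactant at its lowest located minimum. Between B3LYP-D3(BJ)/def2-SVP and B3LYP-D3(BJ)/def2-TZVP this step's barrier moves by -0.4 kcal/mol: from 22.6 kcal/mol to 22.2 kcal/mol. Among the 110 steps of its class computed alike the median move is -0.1 kcal/mol; between -0.6 kcal/mol and +0.5 kcal/mol lie eight of ten: this step lies inside that span. Between B3LYP-D3(BJ)/def2-SVP and B3LYP-D3(BJ)/def2-TZVP the class's median move is small, -0.1 kcal/mol: on a next step of this class computed alike it is the allowance that counts: 0.6 kcal/mol around the barrier at B3LYP-D3(BJ)/def2-SVP with the median added, as in eight of ten or more of these steps. For this step too the sum came within the allowance: 22.5 kcal/mol, 0.3 kcal/mol from its barrier at B3LYP-D3(BJ)/def2-TZVP; taken as it is, the barrier at B3LYP-D3(BJ)/def2-SVP misses that at B3LYP-D3(BJ)/def2-TZVP by 0.4 kcal/mol; this step is one of the 110 steps counted.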